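Take the step as drawn and read off what sits at the reacting atoms: `CC(C)O[CH2:4][CH2:8][O:1][CH:9]=[O:6]>>CC(C)O[CH:4]=[CH2:8].[O:1]=[CH:9][OH:6]`. As drawn, from left to right, this step is an ester pyrolysis (syn elimination of an acid from a carboxylic or carbonic ester).

What do you see on C4? Four neighbours: the oxygen of an isopropoxy group, the hydrogen H4, another hydrogen, and the carbon C8. And on C8? Two hydrogens, C4, and the oxygen O1. The reactant `CC(C)O[CH2:4][CH2:8][O:1][CH:9]=[O:6]` is therefore a two-carbon chain with an ether oxygen on one end and an ester oxygen on the other. What is the ester? O1 links C8 to C9, and C9 bears one hydrogen and the carbonyl oxygen O6, which makes this a formate ester. You now have the acid part on C8 and the hydrogen H4 on the neighbouring carbon C4, with the isopropoxy group on that same carbon. The isopropyl group carries no label, and none of its bonds changes.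

Which bonds do change? The H4-C4 bond breaks, the C8-O1 bond breaks, and the H4-O6 bond forms. C4-C8 rises to a double bond, and that gives you `[CH2:8]=[CH:4]OC(C)C`, a vinyl ether with the isopropoxy group on C4 and a methylene end at C8. O1-C9 rises to a double bond and C9-O6 drops to a single bond. The second product is formic acid, `[O:1]=[CH:9][OH:6]`, in which O1 is the carbonyl oxygen and O6 is the hydroxyl oxygen bearing the former H4.

And how are the reacting atoms linked at the saddle point? H4, C4, C8, O1, C9 and O6 form a ring of six atoms.

B3LYP-D3(BJ)/def2-SVP for energies, geometries and harmonic frequencies alike, an ideal gas at 298.15 K and 1 atm; in this class one molecule passes through the saddle point, and barriers count from the reactant at its lowest located minimum. From electronic to Gibbs free energy a barrier adds three changes: zero-point energy, thermal enthalpy, and entropy times minus the temperature. The barrier goes from 51.0 kcal/mol in electronic energy to 45.8 kcal/mol in free energy: by -5.2 kcal/mol. By itself the entropy term is -0.1 kcal/mol: on one molecule's way to the saddle point, translation and nearly all rotation stay as they were. Over 208 counted reactions of the class: a median of -4.8 kcal/mol, -5.8 kcal/mol to -3.8 kcal/mol for four in five; here it lies inside that range. Among these reactions a correction of -4.8 kcal/mol brought the electronic barrier to the one in free energy, within a margin of 1.0 kcal/mol, in at least four cases in five. Here: 46.2 kcal/mol with the median correction, 45.8 kcal/mol by the calculation: 0.4 kcal/mol apart, inside the margin.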